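Question: what does "the barrier" of the step below mean, when one and the same saddle point can be quoted as several correct numbers?

In the reaction as drawn, `N#C[C:2]1(C#N)[CH2:5][N:9]1c1ccc(Cl)cc1>>N#C[C-:2](C#N)[N+:9](c1ccc(Cl)cc1)=[CH2:5]`, C2 carries two cyano groups, C5 is a methylene end with two hydrogens, and N9 carries a phenyl ring with a chlorine para to the nitrogen. The reactant holds a three-membered ring of two carbons and one nitrogen. As drawn, from left to right, this step is a ring opening of an aziridine to an azomethine ylide. C2-C5 breaks, and N9-C5 rises to a double bond. The product is drawn with a formal negative charge on C2 and a formal positive charge on N9.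

How high is the climb to the saddle point? From where is it counted, and what becomes of the number when the level and the medium change?

Throughout, energies are given in electronic energy at ωB97M-V/def2-TZVP//B3LYP-D3(BJ)/def2-SVP in the gas phase, unless something else is named, and a barrier is counted from the reactant at its lowest located minimum. The step has a barrier in electronic energy above the reactant at its lowest located minimum at ωB97M-V/def2-TZVP//B3LYP-D3(BJ)/def2-SVP in the gas phase that comes to 32.6 kcal/mol.

Now the starting point of the count. The minimum at the reactant end of the path is a starting point of its own. This second zero yields a barrier in electronic energy above the minimum at the reactant end of the path at ωB97M-V/def2-TZVP//B3LYP-D3(BJ)/def2-SVP in the gas phase that comes to 32.6 kcal/mol.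

Next comes the level of theory, with the geometries left untouched. With the saddle point and the minima on both sides kept as optimised at B3LYP-D3(BJ)/def2-SVP, the barrier in electronic energy above the reactant at its lowest located minimum in the gas phase comes to 24.5 kcal/mol at B3LYP-D3(BJ)/def2-SVP, 25.7 kcal/mol at B3LYP/6-31G(d), 28.9 kcal/mol at PBE0-D3(BJ)/def2-TZVP, 30.9 kcal/mol at ωB97X-D/def2-TZVP and 32.6 kcal/mol at ωB97M-V/def2-TZVP. Each shift can also be read against the level of the geometry. In the calculation, going from B3LYP-D3(BJ)/def2-SVP to B3LYP/6-31G(d)//B3LYP-D3(BJ)/def2-SVP, in electronic energy in the gas phase, raises the barrier, counted from the reactant at its lowest located minimum, by 1.2 kcal/mol. Likewise, going from B3LYP-D3(BJ)/def2-SVP to PBE0-D3(BJ)/def2-TZVP//B3LYP-D3(BJ)/def2-SVP, in electronic energy in the gas phase, raises the barrier, counted from the reactant at its lowest located minimum, by 4.4 kcal/mol. The third comparison is this one: going from B3LYP-D3(BJ)/def2-SVP to ωB97X-D/def2-TZVP//B3LYP-D3(BJ)/def2-SVP, in electronic energy in the gas phase, raises the barrier, counted from the reactant at its lowest located minimum, by 6.5 kcal/mol.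

The medium comes last, through two solvents, each with two continuum models. For the first model of the first solvent, going from the gas phase to a conductor-like polarizable continuum model of acetonitrile at B3LYP-D3(BJ)/def2-SVP, in electronic energy, lowers the barrier, counted from the reactant at its lowest located minimum, by 2.0 kcal/mol. With its second model, going from the gas phase to the SMD (solvation model based on density) continuum model of acetonitrile at B3LYP-D3(BJ)/def2-SVP, in electronic energy, lowers the barrier, counted from the reactant at its lowest located minimum, by 1.8 kcal/mol. The other solvent is treated in the same two ways. Here, going from the gas phase to a conductor-like polarizable continuum model of toluene at B3LYP-D3(BJ)/def2-SVP, in electronic energy, moves the barrier, counted from the reactant at its lowest located minimum, by 0.9 kcal/mol, which counts as about the same. Finally, going from the gas phase to the SMD (solvation model based on density) continuum model of toluene at B3LYP-D3(BJ)/def2-SVP, in electronic energy, lowers the barrier, counted from the reactant at its lowest located minimum, by 1.2 kcal/mol.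

Where does the step lead?

The path shows a reaction energy of -1.2 kcal/mol in electronic energy between the minima at the two ends of the path at B3LYP-D3(BJ)/def2-SVP in the gas phase.

It also shows a reaction energy of 7.0 kcal/mol in electronic energy between the minima at the two ends of the path at ωB97M-V/def2-TZVP//B3LYP-D3(BJ)/def2-SVP in the gas phase.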